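How far along its path does the saddle point of this step lie, and does this step go with others of its kind?

Start at the reactant end of the path, before any bond has started to change: `C[Si](C)(C)[C-:1]([CH:5]=[CH2:3])[N+:9](C)=[CH2:2]>>C[Si](C)(C)[C:1]1=[CH:5][CH2:3][CH2:2][N:9]1C`. The step drawn here, read from left to right, is a 1,5-electrocyclisation of a C-vinyl azomethine ylide.

Take the left-hand structure atom by atom. C1 carries the formal negative charge, and three things are attached to it: a trimethylsilyl group through its silicon atom, the vinyl group made of C5 and C3, and the nitrogen N9. N9 carries the formal positive charge. It bears one methyl group, and it is double-bonded to C2, a methylene end. On the other side of C1, C5 bears one hydrogen and is double-bonded to C3, which is a methylene end as well. Read along its backbone, the reactant holds an open chain of five atoms: C3, C5, C1, N9, C2.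

Now go to the right-hand structure. C2 and C3 are joined, so the chain has become a ring of five atoms: N9, C1, C5, C3 and C2. Both formal charges are gone, and every atom of the reactant is still present in the product.

Go through the bonds one at a time. C2-C3 forms, and this new bond closes the ring. C1-C5 rises to a double bond. N9-C2 drops to a single bond. C5-C3 drops to a single bond as well.

Finally, look at what the reacting atoms carry. The trimethylsilyl group stays on C1, which now stands in the ring between N9 and C5. The methyl group stays on N9, and C5 keeps its hydrogen. C2 and C3, the two atoms that join, each bear two hydrogens and no other group. N9, with its methyl group, stands next to C2. C1, with its trimethylsilyl group, stands next to C5, and C5 stands next to C3.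

A bond's progress is the share made of its change in Wiberg bond order from end to end of the path; the energies, electronic, in the gas phase, at B3LYP-D3(BJ)/def2-SVP, count from the minimum at the reactant end of the path. 9.2 kcal/mol is the barrier, -41.0 kcal/mol the reaction energy. At the saddle point C2-C3 measures 2.44 Å (bond order 0.43). 32%: so far the forming bond has come at the saddle point; over 95 steps of the class, computed alike, the median is 31%, and the middle eight tenths run from 30% to 33%: this step lies at the upper edge of that span, within a point of its end. Of these steps the half with a reaction energy of -40.9 kcal/mol or under has its saddle points at a median of 31%, the other half at 32%: within a point of each other: in this class the two halves do not part; this step is of the more downhill half. Three classes computed alike, in the order of their median reaction energies, each with that median and with the median of how far the bonds have come at its saddle points: this step's class, 95 steps: -40.9 kcal/mol, 31%; a six-electron ring closure of a dienylketene to a cyclohexa-2,4-dienone, 118 steps: -28.6 kcal/mol, 27%; a four-centre beta-elimination of a 2-substituted ethylsilane, 81 steps: -6.6 kcal/mol, 54%. A next step of this step's class has 2 points to allow for around the class's median: eight of ten or more of its steps keep within that.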